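`CN(C)C(=O)[N-:5]/[N+:9](C)=[N:8]/C.C[C:7]#[CH:2]>>CN(C)C(=O)[N:5]1[N:9](C)[N:8](C)[CH:2]=[C:7]1C`

`CN(C)C(=O)[N-:5]/[N+:9](C)=[N:8]/C.FC(F)(F)[C:7]#[CH:2]>>CN(C)C(=O)[N:5]1[N:9](C)[N:8](C)[CH:2]=[C:7]1C(F)(F)F`

Taken from left to right as drawn, the one reaction is a 1,3-dipolar cycloaddition of an azimine to an alkyne and so is the other.

One group is changed from one drawing to the other: the methyl group of the methyl member is a trifluoromethyl group in the trifluoromethyl member. On the left-hand side of each reaction stand two separate molecules. One is the azimine, the same in both members: a chain of three nitrogens, N5, N9 and N8, with a methyl group on N9, another on N8, and a dimethylamino carbonyl group on N5. N5 carries a formal negative charge and N9 a formal positive charge. The other molecule is the alkyne, with a hydrogen on C2 and the changed group on C7. On the right-hand side of each reaction stands one molecule, with a ring of five atoms: N5, N9, N8, C2 and C7. The right-hand side has two bonds that the left-hand side has not: N8-C2 and N5-C7, new bonds that close the ring. N8-N9, drawn double on the left-hand side, drops to a single bond. C2-C7 is drawn triple on the left-hand side and double on the right-hand side. No pair of atoms bonded on the left-hand side stands unbonded on the right-hand side, and the two formal charges are gone. The changed group sits directly on C7, an atom whose bonds change: on the left-hand side at one end of the triple bond, on the right-hand side on the ring carbon that holds the N5-C7 bond and the double bond to C2.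

The structures of reactants and products were optimised once, in the gas phase, and both media use them; two reaction energies within 1.0 kcal/mol of each other are too close to call; otherwise the more negative one is named as the lower; what is compared throughout is the electronic reaction energy at B3LYP-D3(BJ)/def2-SVP; either member's reaction energy is a difference between the separate, relaxed molecules of the two sides: right-hand side less left-hand side.

The methyl member's reaction energy in the gas phase amounts to -58.4 kcal/mol, the trifluoromethyl member's to -61.8 kcal/mol: the trifluoromethyl member is lower in reaction energy by 3.4 kcal/mol.

In a conductor-like polarizable continuum model of toluene, -54.5 kcal/mol is computed as the reaction energy of the methyl member, -59.2 kcal/mol as that of the trifluoromethyl member; the trifluoromethyl member's reaction energy is the lower of the two, by 4.7 kcal/mol.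

The difference, the trifluoromethyl member's reaction energy less the methyl member's, is itself a reaction energy: that of a formal exchange, the trifluoromethyl member's reaction run forwards and the methyl member's run backwards.

The shifts from the gas phase to the conductor-like model of toluene are +3.9 kcal/mol (the methyl member) and +2.6 kcal/mol (the trifluoromethyl member); that takes the difference from -3.4 kcal/mol to -4.7 kcal/mol: a change of 1.3 kcal/mol.

From 377 reactions of this class 570 pairs were formed and counted: signs aside, the median is 3.7 kcal/mol for a reaction energy's shift and 0.8 kcal/mol for a difference's change, and 1.7 kcal/mol bounds the change in eight pairs out of ten; ranking is possible in the gas phase for 447 pairs: in the conductor-like model of toluene the ranking comes out the same in 423, opposite in none, too close to call in 24; this pair is part of that count.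

If the pair is a new one of this class, take the difference in the conductor-like model of toluene to be its value in the gas phase: within 1.7 kcal/mol of that value eight times out of ten; in 423 of the 447 ranked pairs the lower member stays the same; one reaction energy alone shifts by 3.7 kcal/mol in the median, at least double the 0.8 kcal/mol of a difference; the counts compare one setting with the other and give no verdict on the continuum model.

The rule, applied to this pair, misses by 1.3 kcal/mol, within the 1.7 kcal/mol allowed; the trifluoromethyl member stays the lower member, in the gas phase and in the conductor-like model of toluene.

How often such an estimate holds was counted on some computed cases of the class; for further cases it may hold less often.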